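Start with the groups next to the metal in this step: `[Rh+2:1]<-1<-2<-3<-4(<-[n:2]5c(-c6[cH:6]cco6)cc(-c6ccc(o6)Cl)cc5-c5sc(cc5)Cl)(<-[cH]5[cH]1[cH]2[cH]4[cH-]35)[O:5]C(C(C)(C)C)=[O:3]>>[Rh+2:1]1<-2<-3<-4<-5(<-[n:2]6c(cc(cc6-c6[c:6]1cco6)-c1ccc(o1)Cl)-c1sc(cc1)Cl)(<-[cH]1[cH]2[cH]3[cH-]4[cH]51)<-[O:5]=C([OH:3])C(C)(C)C` At the start Rh1 carries cyclopentadienyl and pivalate. Pyridine nitrogen N2 is the third neighbour, and its ring carries a furan on one flank, a chlorothienyl group on the other and a chlorofuryl group opposite N2. Arrows in the drawing mark atoms through which ligands lend electrons to the metal, and arrows from neighbouring carbons stand for one side-on hold. On the flanking furan, C6 is the ring carbon beside the one joined to the pyridine, and it carries H6. At the start C6 is within reach of Rh1, a contact that is not drawn. The step is a carbon-hydrogen cleavage at rhodium in which a bound carboxylate takes the hydrogen. By the drawing, Rh1-C6 and H6-O3 form, and C6-H6 breaks. The system is a singly charged cation, taken without a counterion. Energies and geometries are those of OrbMol v2 (a neural network potential).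

The forecaster saw the drawing, the kind of step and a note on the starting form, and no number. It read the centre as a cationic rhodium under a small unmethylated ring, fairly electrophilic, anchored by N2, with O3 open to act as an internal base. It reasoned that the touch of C6 on the metal had already paid part of the approach cost, which pulled the barrier down against a remote arene. The electron-rich furan carbon, its moderately acidic hydrogen and the good basicity of pivalate helped further, while the wider outer angle of the furan put some strain on the new metallacycle. It set aside the crowding from the chlorothienyl group, as that stayed present throughout the step. For the product it pictured a strong rhodium-aryl bond, offset by the cationic metal holding the neutral acid less well than the anion, and it settled on a moderately downhill step. It imagined a fairly central saddle point, with the hydrogen shared between C6 and O3 and the bond from Rh1 to C6 almost formed.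

OrbMol v2 aims to copy ωB97M-V/def2-TZVPD; a small network taught at this level on like steps corrected its electronic energies. The start is the form with one arm of the carboxylate free, and the cost of reaching it from the chelate is not counted. The zero is the starting minimum, in gas-phase electronic energy. The calculation finds a saddle point 9.3 kcal/mol above the start. One starting conformer lies behind the barrier. For the barrier the guess came to 12.5 kcal/mol, 3.2 kcal/mol too high. The second minimum sits 9.0 kcal/mol below the first. The guess for end minus start, -5.0 kcal/mol, turned out 4.0 kcal/mol too high. The product form then faces an activation barrier of 18.3 kcal/mol for the way back. Zero-point energy is not part of the electronic energies, while a hydrogen moves in this step.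

Now the geometry, starting with the new metal-carbon contact. Rh1-C6 goes from 2.48 Å in the reactant form to 2.19 Å at the saddle and to 2.01 Å in the product form. The guess for Rh1-C6 at the saddle point, 2.18 Å, turned out 0.01 Å too short. Next, follow the hydrogen on its way across. C6-H6 runs from 1.08 Å in the reactant form to 1.27 Å in the transition structure. The guess for C6-H6 at the saddle, 1.33 Å, lay 0.06 Å too long. H6-O3 passes from 1.36 Å at the saddle to 0.98 Å in the product form. The angle C6-H6-O3 measures 171° in the transition state. Last, check the two ligand atoms that stay on the metal. Rh1-O5 goes from 2.03 Å through 2.07 Å at the saddle point to 2.13 Å. At the transition state Rh1-N2 measures 2.13 Å; it is 2.11 Å in the reactant form and 2.16 Å in the product form. The angle O5-Rh1-C6 is 95° at the saddle.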